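I start with what the forecaster had. It saw the structures, the bonds that change, the level and the medium. It saw no number of the calculation. So I read the structures the same way. Partner A is `[H]/[N:6]=[CH:3]/[CH:7]=[CH2:8]`, which bears C3, N6, C7 and C8, and partner B is `[CH2:5]=[CH:4]C`, which bears C4 and C5. C4-C7, C3-C8 and C5-N6 form. C7-C8, C3-N6 and C4-C5 drop to single bonds. The product holds a ring of five atoms, C3, N6, C5, C4 and C7, and a ring of three atoms, C3, C7 and C8. All of that happens in this one step.

Now the forecaster's reasoning. It reasoned that all three closures had to be advanced for the bicycle to exist. It concluded that the transition state would be tight. The forecaster reasoned that no group on either partner would offer help. It argued that the lost conjugation and the new three-membered ring should push the barrier up. It guessed a barrier value from that. It thought that C3 and C8 start close in one molecule, so C3-C8 should be fairly advanced. The forecaster expected the intermolecular C5-N6 to be somewhat longer. The forecaster concluded that the transition state would lie late.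

I go to the geometry now. The calculation locates a saddle point with a single imaginary frequency of 637i cm-1. I take the forming bonds one at a time.

For C3-C8 I want the finished bond as my reference: C3-C8 measuring 1.52 Å at the product end of the path. The calculation then has C3-C8 measuring 2.33 Å at the transition state. The forecast of 2.00 Å for C3-C8 was 0.33 Å too short.

Next is C5-N6, the bond between the partners. Its finished form comes with C5-N6 measuring 1.46 Å at the product end of the path. In the optimised structure I find C5-N6 measuring 1.86 Å at the transition state. The forecast of 2.10 Å for C5-N6 was 0.24 Å too long.

C4-C7 remains. The computed structure shows C4-C7 measuring 2.06 Å, against C4-C7 measuring 1.53 Å at the product end of the path.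

Lengths give me distances. I also want electrons, so I switch to bond orders. Here by bond order is meant the Wiberg bond order in the IAO basis, by charge the IAO charge, at B3LYP-D3(BJ)/def2-SVP. I check the three old double bonds. The calculation has C7-C8 with a bond order of 1.46 at the transition state, C3-N6 with a bond order of 1.69 and C4-C5 with a bond order of 1.32.

How far has each new bond come? C4-C7 has made 46% of its change in bond order. For the bond between the nitrogen and the methylene end, C5-N6 has made 52% of its change in bond order. The ring closure within partner A comes next: C3-C8 has made 20% of its change in bond order. On average the three forming bonds stand at 39% of their change in bond order. The blind forecast that the transition state would be late does not hold: the saddle point is early.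

What of the sequence? Along the path the bonds change in one stage. Along the path C3-C8 lags behind C5-N6, and along the path C3-C8 lags behind C4-C7.

Now the orbitals. I compare the two possible pairings. The gap from the HOMO of partner A to the LUMO of partner B at B3LYP-D3(BJ)/def2-SVP, 7.6 eV, is larger than the gap from the HOMO of partner B to the LUMO of partner A at B3LYP-D3(BJ)/def2-SVP, 5.6 eV.

Does charge pass between the partners? The calculation leaves a net charge of 0.00 e on partner A at the transition state and a net charge of 0.00 e on partner B at the transition state.

That brings me to the cost. Barriers are counted from the complex of the two partners; unless something else is named they are given in electronic energy, in the gas phase, at ωB97M-V/def2-TZVP//B3LYP-D3(BJ)/def2-SVP. I begin with the price of bending each partner. In the calculation, the electronic distortion energy of partner B at B3LYP-D3(BJ)/def2-SVP in the gas phase, 18.9 kcal/mol, is smaller than that of partner A, 28.0 kcal/mol.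

Then the two ends of the path. The calculation arrives at a reaction energy in electronic energy between the minima at the two ends of the path at ωB97M-V/def2-TZVP//B3LYP-D3(BJ)/def2-SVP in the gas phase that comes to -25.2 kcal/mol.

One question is left: how high is the climb? On the geometries optimised at B3LYP-D3(BJ)/def2-SVP, the saddle point's and those of the minima on both sides, the barrier in electronic energy above the complex of the two partners in the gas phase comes to 47.8 kcal/mol at B3LYP-D3(BJ)/def2-SVP, 52.5 kcal/mol at M06-2X/def2-TZVP and 53.9 kcal/mol at ωB97M-V/def2-TZVP. The blind forecast of 58.0 kcal/mol for the barrier in electronic energy above the complex of the two partners at ωB97M-V/def2-TZVP//B3LYP-D3(BJ)/def2-SVP in the gas phase was 4.1 kcal/mol too high.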